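Let us begin with the drawing on the board and take our time over it. `C[CH:1]=[CH2:10].FC(F)(F)c1cccc([C:3](=[O:2])[O:6][OH:5])c1>>C[C@@H:1]1[CH2:10][O:5]1.FC(F)(F)c1cccc([C:3]([OH:2])=[O:6])c1` In the alkene `[CH2:10]=[CH:1]C`, C1 carries a methyl group and C10 is a methylene end. In the peracid `[O:2]=[C:3]([O:6][OH:5])c1cccc(C(F)(F)F)c1`, C3 is the carbonyl carbon. It bears O2 through a double bond, O6 through a single bond, and a benzene ring with a trifluoromethyl group in the meta position. O6 is joined to O5, and O5 carries H5.

Now we read across the arrow. C10-O5 forms and C1-O5 forms, so O5 ends up in a three-membered ring with C1 and C10. O5-O6 breaks. O5-H5 breaks and H5-O2 forms, so H5 has changed oxygens. On the acid side, O6-C3 rises to a double bond and C3-O2 drops to a single bond, and on the alkene side C10-C1 drops to a single bond. The step drawn here, read from left to right, is an epoxidation of an alkene by a peracid (the Prilezhaev reaction).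

What is still open? How high is the saddle point between these two sides, what reaction energy separates them, and what does each further level give for those two quantities?

We work from one set of structures. The saddle point and the minima on both sides are optimised at B3LYP-D3(BJ)/def2-SVP, and every other level is a single point on those geometries. Unless something else is named, an energy here is an electronic energy at B3LYP-D3(BJ)/def2-SVP in the gas phase and a barrier is counted from the separated molecules.

So we start with the level of the geometries themselves. The saddle point comes with a barrier of 11.1 kcal/mol above the separated molecules, in electronic energy at B3LYP-D3(BJ)/def2-SVP in the gas phase. The whole step carries a reaction energy that comes to -49.3 kcal/mol between the separate, relaxed molecules of the two sides, in electronic energy at B3LYP-D3(BJ)/def2-SVP in the gas phase.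

Let us change the basis set alone, which takes us to B3LYP-D3(BJ)/def2-TZVP. On those geometries we obtain a barrier of 11.9 kcal/mol above the separated molecules, in electronic energy at B3LYP-D3(BJ)/def2-TZVP//B3LYP-D3(BJ)/def2-SVP in the gas phase. For the whole step we now write a reaction energy that comes to -47.0 kcal/mol between the separate, relaxed molecules of the two sides, in electronic energy at B3LYP-D3(BJ)/def2-TZVP//B3LYP-D3(BJ)/def2-SVP in the gas phase. And the shift in the barrier? From B3LYP-D3(BJ)/def2-SVP to B3LYP-D3(BJ)/def2-TZVP//B3LYP-D3(BJ)/def2-SVP the barrier, counted from the separated molecules, moves by 0.8 kcal/mol: the two values count as about the same; both barriers are in electronic energy in the gas phase.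

Now we keep this basis set and turn to other functionals, beginning with PBE0-D3(BJ)/def2-TZVP. On the same geometries we obtain a barrier of 15.3 kcal/mol above the separated molecules, in electronic energy at PBE0-D3(BJ)/def2-TZVP//B3LYP-D3(BJ)/def2-SVP in the gas phase. Across the arrow stands a reaction energy that comes to -52.3 kcal/mol between the separate, relaxed molecules of the two sides, in electronic energy at PBE0-D3(BJ)/def2-TZVP//B3LYP-D3(BJ)/def2-SVP in the gas phase. What is the shift here? From B3LYP-D3(BJ)/def2-SVP to PBE0-D3(BJ)/def2-TZVP//B3LYP-D3(BJ)/def2-SVP the barrier, counted from the separated molecules, rises by 4.2 kcal/mol; both barriers are in electronic energy in the gas phase.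

Next on the board goes M06-2X/def2-TZVP. On those geometries we write down a barrier of 25.4 kcal/mol above the separated molecules, in electronic energy at M06-2X/def2-TZVP//B3LYP-D3(BJ)/def2-SVP in the gas phase. The two sides of the step now stand at a reaction energy that comes to -54.7 kcal/mol between the separate, relaxed molecules of the two sides, in electronic energy at M06-2X/def2-TZVP//B3LYP-D3(BJ)/def2-SVP in the gas phase. And the shift? From B3LYP-D3(BJ)/def2-SVP to M06-2X/def2-TZVP//B3LYP-D3(BJ)/def2-SVP the barrier, counted from the separated molecules, rises by 14.3 kcal/mol; both barriers are in electronic energy in the gas phase.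

One level remains, ωB97M-V/def2-TZVP. Here the saddle point comes with a barrier of 21.3 kcal/mol above the separated molecules, in electronic energy at ωB97M-V/def2-TZVP//B3LYP-D3(BJ)/def2-SVP in the gas phase. The whole step carries a reaction energy that comes to -51.1 kcal/mol between the separate, relaxed molecules of the two sides, in electronic energy at ωB97M-V/def2-TZVP//B3LYP-D3(BJ)/def2-SVP in the gas phase. We close the column with its shift: from B3LYP-D3(BJ)/def2-SVP to ωB97M-V/def2-TZVP//B3LYP-D3(BJ)/def2-SVP the barrier, counted from the separated molecules, rises by 10.2 kcal/mol; both barriers are in electronic energy in the gas phase.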